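`C[C:7](=O)[NH:5][N:4]=[C:6]=O`

Student: In this rearrangement the acetyl group changes nitrogen and a small ring closes, so what does the molecule go through on the way?

Start with the bonds, named by their labels. N5-C6 forms. C7-N4 forms. N5-C7 breaks. These are read straight off the two drawings: the reactant is `C[C:7](=O)[NH:5][N:4]=[C:6]=O` and the product is `C[C:7](=O)[N:4]1[C:6](=O)[NH:5]1`. In the reactant, N5 carries a hydrogen and the acetyl carbon C7, and it is bonded to N4, which is doubly bonded to C6 of the isocyanate end. In the product, N4, N5 and C6 make a ring of three atoms, C6 keeps its oxygen, N5 keeps its hydrogen, and the acetyl group stands on N4. The drawings also show N4-C6 as a double bond on the left and as a single bond on the right. The reacting atoms N4, N5, C6 and C7 form a ring of four atoms at the transition state.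

That leaves several things open. Does the ring closure come along with the shift of the acetyl group, or is there a sequence? Where on the path does the transition state lie? How high is the barrier?

Two conventions are needed to follow the path. For the energies, unless something else is named, an energy here is an electronic energy at B3LYP-D3(BJ)/def2-SVP in the gas phase, and a barrier is counted from the minimum at the reactant end of the path. For the bonds, bond orders are Wiberg bond orders in the IAO basis.

Look at the reactant end of the path, and there at the distance between N5 and C6 and at the position of C7 between the two nitrogens. The calculation gives that at 3% of the stretch of the path in which the bonds change the electronic energy at B3LYP-D3(BJ)/def2-SVP in the gas phase is 21.9 kcal/mol above the minimum at the reactant end of the path, with N5-C6 at 2.07 Å (bond order 0.09), C7-N4 at 2.28 Å (0.02), N5-C7 at 1.43 Å (0.99).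

Next, go on to the top of the profile and look at the same three contacts again, above all at how C7 stands toward N4 and toward N5. The calculation gives that at 68% of that stretch the energy is 66.0 kcal/mol, with N5-C6 at 1.47 Å (bond order 0.82), C7-N4 at 1.74 Å (0.51), N5-C7 at 1.76 Å (0.47). You can set the two sets of lengths and bond orders side by side yourself.

This is also the answer to where the saddle point is, as the transition state lies at 68% of the stretch of the path in which the bonds change.

Now the question of sequence. For the ring closure against the arrival of the acetyl group, the calculation finds that along the path N5-C6 changes before C7-N4. For the ring closure against the departure of the acetyl group, along the path N5-C6 changes before N5-C7.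

What remains is the height of the climb. On the path itself the calculation gives a 66.0 kcal/mol barrier in electronic energy above the minimum at the reactant end of the path at B3LYP-D3(BJ)/def2-SVP in the gas phase. With the energy evaluated anew on the same geometries, it gives a 58.6 kcal/mol barrier in electronic energy above the minimum at the reactant end of the path at ωB97M-V/def2-TZVP//B3LYP-D3(BJ)/def2-SVP in the gas phase.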